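In `CCCc1cccc(-[n:8]2[n:7][n:1][c:6](C)[n:2]2)c1>>CCCc1cccc([N-:8][N+:2]#[C:6]C)c1.[N:7]#[N:1]` two bonds have to be broken, C6-N1 and N8-N7, and none has to be made between atoms that start unbonded. The step drawn here, read from left to right, is a loss of dinitrogen from a 2,5-disubstituted tetrazole to a nitrile imine. The reactant, `CCCc1cccc(-[n:8]2[n:7][n:1][c:6](C)[n:2]2)c1`, is a single neutral molecule, drawn with no formal charges, and its reacting atoms all lie in one five-membered ring. That ring holds four nitrogen atoms and one carbon atom; read around from the substituted nitrogen, its members are N8, N7, N1, C6 and N2. Two of the five ring bonds are the ones that break, and they stand on either side of the pair N7 and N1: C6-N1 joins that pair to the ring carbon, and N8-N7 joins it to the substituted nitrogen. N2 lies between C6 and N8 on the other side of the ring and stays bonded to N8. Two substituents stand on the ring. N8 carries a phenyl ring, attached through a ring carbon, and that phenyl ring bears a straight propyl chain in the meta position. C6 carries a methyl group. N7, N1 and N2 carry no substituent. Neither substituent has a bond on the list of changes: the phenyl ring stays on N8 and the methyl group stays on C6. Breaking C6-N1 and N8-N7 releases N7 and N1 as a separate molecule, `[N:7]#[N:1]`, in which N7-N1 is drawn as a triple bond. The other product, `C[C:6]#[N+:2][N-:8]c1cccc(CCC)c1`, has lost the five-membered ring and holds an open chain running from N8 through N2 to C6. In it C6-N2 is drawn as a triple bond, N2 bears a formal positive charge and N8 bears a formal negative charge. Both barriers count from the minimum at the reactant end of the path, at B3LYP-D3(BJ)/def2-SVP, with geometries and harmonic frequencies of that level, as an ideal gas at 298.15 K and 1 atm; in this class one molecule passes through the saddle point. The Gibbs free energy of activation is the electronic barrier plus the changes in zero-point energy and thermal enthalpy, plus the entropy term, which is minus the temperature times the change in entropy. The barrier goes from 39.5 kcal/mol in electronic energy to 35.8 kcal/mol in free energy: by -3.7 kcal/mol. The entropy term alone comes to -0.7 kcal/mol: a single molecule keeps its translation and nearly all its rotation on the way to the saddle point. 56 reactions of the class are counted: their median correction is -4.3 kcal/mol, and four of five run from -4.9 kcal/mol to -3.9 kcal/mol; here it lies over that range. Among these reactions a correction of -4.3 kcal/mol brought the electronic barrier to the one in free energy, within a margin of 0.6 kcal/mol, in at least four cases in five. Here: 35.2 kcal/mol with the median correction, 35.8 kcal/mol by the calculation: 0.6 kcal/mol apart, inside the margin; the margin is the longer of that range's two sides from the median, so a reaction beyond the end nearer the median can still lie inside it.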